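Four groups stand on the reacting atoms of `COC(=O)[C:7]#[N+:2][N-:6]C.Fc1ccc([C:3]#[CH:9])cc1>>COC(=O)[c:7]1[n:2][n:6](C)[cH:9][c:3]1-c1ccc(F)cc1`: a methyl ester group, a methyl group, a fluorophenyl ring and a hydrogen.

The step drawn here, read from left to right, is a 1,3-dipolar cycloaddition of a nitrile imine to an alkyne.

What does the nitrile imine `COC(=O)[C:7]#[N+:2][N-:6]C` bring? It brings a chain of three atoms, C7, N2 and N6. C7 and N2 share a triple bond, N2 carries a formal positive charge and N6 a formal negative charge. The ester group is attached to C7 through its carbonyl carbon, and the methyl group sits on N6.

What does the alkyne `Fc1ccc([C:3]#[CH:9])cc1` bring? C3 and C9 share a triple bond. C3 carries the phenyl ring, whose fluorine stands para to the point of attachment. C9 is the terminal alkyne carbon and carries the hydrogen.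

What does the product `COC(=O)[c:7]1[n:2][n:6](C)[cH:9][c:3]1-c1ccc(F)cc1` look like? It is a single five-membered ring of three carbons and two nitrogens, with the atoms in the order C7, N2, N6, C9, C3. The ring carries no formal charges. Its ester group on C7 and its fluorophenyl ring on C3 stand on neighbouring ring atoms, as do its methyl group on N6 and its hydrogen on C9.

Which bonds are new? C7-C3 forms, and N6-C9 forms, one new bond at each end of the chain.

Which bonds are gone? No pair of bonded atoms comes apart. C7-N2 and C3-C9, triple on the left of the arrow, stand as ring bonds on the right.

The comparison is of electronic energies in the gas phase; reaction energies are differences between the separate, relaxed molecules of the two sides; the two levels differ in how the energy is computed, not in the structures: the geometries are those of B3LYP-D3(BJ)/def2-SVP.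

The reaction energy of this step is -103.4 kcal/mol at B3LYP/def2-SVP, -111.3 kcal/mol at B3LYP-D3(BJ)/def2-SVP: a shift of -7.9 kcal/mol.

In this class, with 384 steps counted, the shift has a median of -7.7 kcal/mol, eight of ten from -9.7 kcal/mol to -5.3 kcal/mol; this step is among those counted and lies inside that span.

As to a further step of the class, the reaction energy at B3LYP-D3(BJ)/def2-SVP is estimated as the one at B3LYP/def2-SVP less 7.7 kcal/mol; 2.4 kcal/mol is the margin, that span's farthest reach from its median; that margin is on the change of level alone.

On this step: -103.4 kcal/mol less 7.7 kcal/mol gives -111.1 kcal/mol; at B3LYP-D3(BJ)/def2-SVP the calculation gives -111.3 kcal/mol; the two values lie 0.2 kcal/mol apart, inside the margin.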